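On the carbon end of the nitrone `CC/[CH:3]=[N+:9](/C)[O-:4]`, C3 carries an ethyl group and one hydrogen and is doubly bonded to N9, which bears a methyl group and a formal positive charge; O4, single-bonded to N9, bears the formal negative charge. The partner `COC(=O)C[C:7]#[CH:5]` is a terminal alkyne and a methyl ester: C5 carries only a hydrogen, and C7 carries a methylene group that links the triple bond to the ester carbonyl. The two molecules join at both ends of the nitrone unit in the same step. C3-C7 forms at the substituted alkyne carbon, and O4-C5 forms at the terminal one. C3-N9 drops to a single bond, and C7-C5 drops to a double bond. The product `CC[C@@H:3]1[N:9](C)[O:4][CH:5]=[C:7]1CC(=O)OC` is a neutral ring of five atoms, in which the oxygen and the nitrogen are joined to each other. In this ring, C3 is a saturated carbon with four single bonds, and C5 and C7 are the two ends of the carbon-carbon double bond.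

The numbers of 43 reactions of our own computing, each, as drawn, a 1,3-dipolar cycloaddition of a nitrone to an alkyne, stand together on a card (a summary in numbers, counted over reactions of one class) of this reaction's class; all of them pair a nitrone with a terminal alkyne; for each the path counted is the one that bonds the substituted carbon of the alkyne to the carbon end of the dipole. The card's members are told apart by the group on the nitrone's carbon and the group on the triple bond; no other drawn feature differs among them. Measured from the separated molecules, every barrier here is an electronic energy at ωB97M-V/def2-TZVP//B3LYP-D3(BJ)/def2-SVP in the gas phase. Eight of ten barriers of the card lie between 7.8 kcal/mol and 16.5 kcal/mol; the median is 9.8 kcal/mol. As an estimate for a member left out, the median of the others has a mean absolute error of 2.6 kcal/mol; for 53% of the members it lies within two kcal/mol. The estimate for this reaction is 9.6 kcal/mol: the median of the members beside it. This reaction's calculated barrier is 12.7 kcal/mol. Of the card's barriers eight in ten fill a range, and this one lies inside it. The estimate is 3.1 kcal/mol too low; this miss is about as large as the card's mean error, 2.6 kcal/mol. At the saddle point, the card has C3-C7 between 2.22 Å and 2.32 Å in eight of ten reactions and estimates 2.25 Å; calculated: 2.21 Å; the card has O4-C5 between 1.95 Å and 2.09 Å in eight of ten reactions and estimates 2.02 Å; calculated: 2.09 Å.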